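The groups around the reacting atoms can be read straight off the drawing: `C[S@@:1](=[O:6])[C@:2](C)(c1ccccc1)[CH3:5]>>C[S:1][OH:6].C[C:2](c1ccccc1)=[CH2:5]`. The step drawn here, read from left to right, is a sulfoxide syn elimination.

The starting material `C[S@@](=O)C(C)(C)c1ccccc1` has two different carbon groups on sulfur. S1 carries a plain methyl group, the oxygen O6 and the tertiary carbon C2, and as drawn it is a stereocentre. C2 carries no hydrogen of its own. Its four neighbours are S1, a phenyl ring, a methyl group that takes no part in the step, and the methyl group whose carbon is labelled C5. C5 holds three hydrogens; one of them is named H5, and the other two stay where they are. Reading along the chain of reacting atoms, H5 sits on C5, C5 on C2, C2 on S1, and O6 on S1. No atom carries a formal charge in any of the structures as drawn.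

H5 passes from carbon to oxygen: the H5-C5 bond breaks and the H5-O6 bond forms. The C2-S1 bond breaks as well, and one molecule becomes two. The C5-C2 bond rises to a double bond, and the S1-O6 bond drops to a single bond. The phenyl ring and the methyl group on S1 keep all their bonds.

The sulfur fragment `C[S:1][OH:6]` is a sulfenic acid: what is new in it is the oxygen-hydrogen bond at O6, and S1 now bears its methyl group and O6. The carbon fragment `[CH2:5]=[C:2](C)c1ccccc1` is an alkene: what is new in it is the double bond, with C2 bearing the phenyl ring and the methyl group, and C5 a methylene end.

Both barriers are electronic energies in the gas phase, counted from the reactant at its lowest located minimum, on geometries from B3LYP-D3(BJ)/def2-SVP. +14.7 kcal/mol: by so much this step's barrier moves from B3LYP-D3(BJ)/def2-SVP, 19.6 kcal/mol, to ωB97M-V/def2-TZVP, 34.3 kcal/mol. That move has a median of +12.1 kcal/mol in its class (62 steps computed alike) and runs from +10.2 kcal/mol to +13.9 kcal/mol in eight of ten: this step lies over the upper end of that span. Add the class's median to a barrier at B3LYP-D3(BJ)/def2-SVP: in eight of ten or more of these steps the sum lay within 1.9 kcal/mol of the barrier at ωB97M-V/def2-TZVP; on a next step of the class allow for as much. For this step the sum did not come within the allowance: 31.7 kcal/mol, 2.6 kcal/mol from its barrier at ωB97M-V/def2-TZVP; taken as it is, the barrier at B3LYP-D3(BJ)/def2-SVP misses that at ωB97M-V/def2-TZVP by 14.7 kcal/mol; this step is one of the 62 steps counted.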